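The reactant `[CH2:6]=[CH:7][O:9][CH2:3]/[CH:2]=[CH:5]\F` is an allyl vinyl ether. O9 links the vinyl carbon C7 to the methylene carbon C3, and fluorine sits on C5, the outer carbon of the allyl double bond. In the product `[CH2:3]=[CH:2][C@@H:5](F)[CH2:6][CH:7]=[O:9]` the fluorine stands on a saturated stereocentre flanked by a vinyl group and a methylene carbon that carries the aldehyde. As drawn, C6-C5 forms and O9-C3 breaks. C7-O9 rises to a double bond and C3-C2 rises to a double bond, while C6-C7 drops to a single bond and C2-C5 drops to a single bond. The reacting atoms form a ring of six atoms at the transition state, in the boat shape.

The forecaster reasoned that the gain of a strong carbonyl bond should make the step clearly downhill. It thought that moving fluorine from an alkene carbon to a saturated one would change this energy only slightly. For the barrier, the forecaster argued that the boat would cost extra through eclipsed partial bonds and flagpole contacts. It reasoned that the fluorine lone pairs would face the vinyl ether fragment and add some repulsion.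

A convention is needed at this point: unless something else is named, an energy here is an electronic energy at ωB97M-V/def2-TZVP on geometries from B3LYP-D3(BJ)/def2-SVP in the gas phase, and a barrier is counted from the reactant at its lowest located minimum. The saddle point stands behind a 38.7 kcal/mol barrier in electronic energy above the reactant at its lowest located minimum at ωB97M-V/def2-TZVP//B3LYP-D3(BJ)/def2-SVP in the gas phase. Concerning this height, the blind forecast of 33.0 kcal/mol for the barrier in electronic energy above the reactant at its lowest located minimum at ωB97M-V/def2-TZVP//B3LYP-D3(BJ)/def2-SVP in the gas phase was 5.7 kcal/mol too low. The blind forecast of -18.0 kcal/mol for the reaction energy in electronic energy between the separate, relaxed molecules of the two sides at ωB97M-V/def2-TZVP//B3LYP-D3(BJ)/def2-SVP in the gas phase was 0.4 kcal/mol too high, which counts as a hit.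

The same saddle point can be quoted in other kinds of energy. Vibrational corrections come next: going from electronic energy to electronic energy with zero-point energy at B3LYP-D3(BJ)/def2-SVP in the gas phase lowers the barrier, counted from the reactant at its lowest located minimum, by 2.0 kcal/mol. For the thermal step, going from electronic energy to enthalpy at B3LYP-D3(BJ)/def2-SVP in the gas phase lowers the barrier, counted from the reactant at its lowest located minimum, by 2.3 kcal/mol. With these corrections the calculation gives a 36.4 kcal/mol barrier in enthalpy above the reactant at its lowest located minimum at ωB97M-V/def2-TZVP//B3LYP-D3(BJ)/def2-SVP in the gas phase. The free energy follows as a 37.3 kcal/mol barrier in free energy (harmonic, 1 atm) above the reactant at its lowest located minimum at ωB97M-V/def2-TZVP//B3LYP-D3(BJ)/def2-SVP in the gas phase. Treating the soft vibrations differently leads to a 37.2 kcal/mol barrier in free energy (low modes after Grimme, 1 atm) above the reactant at its lowest located minimum at ωB97M-V/def2-TZVP//B3LYP-D3(BJ)/def2-SVP in the gas phase. The standard state of a free energy for dissolved species refers every species to a concentration of one mole per litre and not to the pressure of an ideal gas. In that state the step has a 37.3 kcal/mol barrier in free energy (harmonic, 1 M) above the reactant at its lowest located minimum at ωB97M-V/def2-TZVP//B3LYP-D3(BJ)/def2-SVP in the gas phase.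

Other levels were applied to unchanged geometries: with the saddle point and the minima on both sides kept as optimised at B3LYP-D3(BJ)/def2-SVP, the barrier in electronic energy above the reactant at its lowest located minimum in the gas phase comes to 33.1 kcal/mol at B3LYP-D3(BJ)/def2-SVP, 32.0 kcal/mol at B3LYP-D3(BJ)/6-31G(d), 40.4 kcal/mol at M06-2X/6-31G(d), 34.6 kcal/mol at PBE0-D3(BJ)/def2-TZVP and 38.7 kcal/mol at ωB97M-V/def2-TZVP. Continuum solvents come at the end. For the polar medium, going from the gas phase to the SMD (solvation model based on density) continuum model of acetonitrile at B3LYP-D3(BJ)/def2-SVP, in electronic energy, lowers the barrier, counted from the reactant at its lowest located minimum, by 1.2 kcal/mol. For the other medium, going from the gas phase to the SMD (solvation model based on density) continuum model of toluene at B3LYP-D3(BJ)/def2-SVP, in electronic energy, moves the barrier, counted from the reactant at its lowest located minimum, by 0.9 kcal/mol, which counts as about the same.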